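I read the two drawings. `CC[n:5]1[n:4][cH:6][n:2][n:9]1` carries an ethyl group and `c1cncc(-[n:5]2[n:4][cH:6][n:2][n:9]2)c1` carries a 3-pyridyl group. Each has a five-membered ring of four nitrogens and one carbon. Everything else is identical. The group sits on N5, and N5 is a reacting atom. The step is `CC[n:5]1[n:4][cH:6][n:2][n:9]1>>CC[N-:5][N+:4]#[CH:6].[N:2]#[N:9]`, and the 3-pyridyl member has the same labels. C6-N2 breaks. N5-N9 breaks. N2 and N9 leave as dinitrogen. C6, N4 and N5 stay behind as a chain, with the group still on N5. So the change sits directly on an atom that loses a bond. I commit to that.

What would a forecaster make of this from the structures alone? The forecaster reasoned that N5 would change from a neutral ring nitrogen into an anionic one. It reasoned that density would gather on N5 at the transition state. A 3-pyridyl ring should take up that density through its pi system. The forecaster thought the ethyl group would be unable to spread it. The forecaster concluded that the 3-pyridyl member would have the lower barrier. It reasoned that the gap would depend on a charge only partly formed at the transition state.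

The level is ωB97M-V/def2-TZVP//B3LYP-D3(BJ)/def2-SVP in the gas phase and the energies are given in electronic energy, unless something else is named; a barrier is counted from the reactant at its lowest located minimum. The blind forecast that the 3-pyridyl member would have the lower barrier holds: the barrier in electronic energy above the reactant at its lowest located minimum at ωB97M-V/def2-TZVP//B3LYP-D3(BJ)/def2-SVP in the gas phase for the ethyl member, 53.0 kcal/mol, is higher than that for the 3-pyridyl member, 47.1 kcal/mol. Between the two members, the barrier in electronic energy above the reactant at its lowest located minimum at ωB97M-V/def2-TZVP//B3LYP-D3(BJ)/def2-SVP in the gas phase of the ethyl member lies 5.9 kcal/mol above that of the 3-pyridyl member. The blind forecast of 3.0 kcal/mol for the gap by which the 3-pyridyl member would lie below the other, both barriers taken in electronic energy above the reactant at its lowest located minimum at ωB97M-V/def2-TZVP//B3LYP-D3(BJ)/def2-SVP in the gas phase, came out 2.9 kcal/mol too small. One more pair of barriers deserves a look. The barrier in electronic energy above the reactant at its lowest located minimum at B3LYP-D3(BJ)/def2-SVP in the gas phase for the ethyl member, 46.1 kcal/mol, is higher than that for the 3-pyridyl member, 39.2 kcal/mol.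

Now the transition states. The bond orders are of Wiberg's kind, in the IAO basis, at B3LYP-D3(BJ)/def2-SVP. I want the two breaking bonds as plain lengths. The optimised structures have 1.80 Å for C6-N2 and 2.22 Å for N5-N9 at the transition state of the ethyl member, beside 1.77 Å for C6-N2 and 2.29 Å for N5-N9 at the transition state of the 3-pyridyl member. The group stands on N5. The next bond to ask about is N5-N9. N5-N9 at the transition state of the 3-pyridyl member, 2.29 Å, is longer than that bond at the transition state of the ethyl member, 2.22 Å. Then C6-N2, and with it how far both bonds have come. The two members are about the same in the C6-N2 distance, the mean share of their change in bond order that the two breaking bonds have made and the synchronicity, all at the transition state. As for the position on the path, the transition state is late in both members.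

Where does the step end? The reaction energy in electronic energy between the separate, relaxed molecules of the two sides at ωB97M-V/def2-TZVP//B3LYP-D3(BJ)/def2-SVP in the gas phase for the 3-pyridyl member, 21.1 kcal/mol, is lower than that for the ethyl member, 27.2 kcal/mol.

And the N5-N9 distance at the transition state, does it go with the barrier?

In this pair the lower barrier in electronic energy above the reactant at its lowest located minimum at ωB97M-V/def2-TZVP//B3LYP-D3(BJ)/def2-SVP in the gas phase goes with the longer N5-N9 distance at the transition state.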